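Read from the drawn reaction `CC(=O)O/[CH:1]=[CH:9]/[CH:3]=[CH:5]/C.N#C[C:7]#[CH:8]>>CC(=O)O[C@H:1]1[CH:9]=[CH:3][C@@H:5](C)[CH:8]=[C:7]1C#N`, the bonds to be made are C5-C8 and C1-C7, and the drawing loses no connection between atoms. As drawn, from left to right, this step is a Diels-Alder reaction with an alkyne as the dienophile. The diene is `C/[CH:5]=[CH:3]/[CH:9]=[CH:1]/OC(C)=O`, an open chain in which the carbons run C1, C9, C3, C5. C1 carries one hydrogen and the oxygen of an acetate ester, and C5 carries one hydrogen and a methyl group, while C9 and C3 each carry one hydrogen. The alkyne is `[CH:8]#[C:7]C#N`: C7 bears a cyano group and C8 bears one hydrogen. The product is `CC(=O)O[C@H:1]1[CH:9]=[CH:3][C@@H:5](C)[CH:8]=[C:7]1C#N`, a ring of six carbons in the sequence C1, C9, C3, C5, C8, C7. In it, C9-C1 drops to a single bond. C5-C3 drops to a single bond as well. C3-C9 rises to a double bond, and the triple bond C8-C7 becomes a double bond. The ring therefore holds two double bonds, on opposite sides. C1 and C5 are now ring stereocentres, each with its configuration drawn, and each keeps its hydrogen and its substituent from the diene.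

One set of geometries, optimised at B3LYP-D3(BJ)/def2-SVP, serves both levels; a reaction energy is the difference between the separate, relaxed molecules of the two sides; all energies are electronic energies in the gas phase. The reaction energy of this step is -62.8 kcal/mol at B3LYP-D3(BJ)/def2-SVP, -57.2 kcal/mol at B3LYP-D3(BJ)/def2-TZVP: a shift of +5.6 kcal/mol. For this class (121 counted steps), the median shift is +5.7 kcal/mol, with eight of ten between +4.9 kcal/mol and +8.3 kcal/mol; this step is among those counted and lies inside that span. Given a further step of the class, its reaction energy at B3LYP-D3(BJ)/def2-SVP plus 5.7 kcal/mol stands for the one at B3LYP-D3(BJ)/def2-TZVP; the margin is 2.6 kcal/mol (how far the span above reaches from its median); what the margin covers is the shift's spread among the counted steps, not the error of either level. For this step the rule yields -62.8 kcal/mol plus 5.7 kcal/mol, that is -57.1 kcal/mol, where B3LYP-D3(BJ)/def2-TZVP gives -57.2 kcal/mol, a gap of 0.1 kcal/mol, inside the margin.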